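`C[c:4]1[cH:5][cH:3]c(=O)o[cH:2]1.Br[C:9]#[CH:1]>>C[C:4]1=[CH:5][C@H:3]2C(=O)O[C@@H:2]1[C:9](Br)=[CH:1]2`

`O=c1o[cH:2][c:4](-c2ccccc2)[cH:5][cH:3]1.Br[C:9]#[CH:1]>>O=C1O[C@H:2]2[C:4](c3ccccc3)=[CH:5][C@@H:3]1[CH:1]=[C:9]2Br`

The two reactions drawn here belong to one class: read from left to right, each is a Diels-Alder reaction of a 2-pyrone with an alkyne.

Both the methyl member and the phenyl member use the same alkyne, with bromine on C9 and hydrogen on C1, and the same six-membered pyrone ring. In that ring, the ring oxygen is bonded to C2 and to the carbonyl carbon, and the carbonyl carbon is bonded to C3. The other ring atoms are C5 and C4, which complete the carbon chain C3, C5, C4, C2. These four carbons are the diene. In each member two bonds form, C3-C1 and C2-C9, and no bond breaks as drawn. The products show a double bond at C5-C4, single bonds at C3-C5 and C4-C2, and a double bond at C1-C9, with bromine still on C9. The one group that differs stands on C4: a methyl group in the methyl member, a phenyl ring in the phenyl member. C4 takes no new bond of its own. It sits next to C2, which bonds to C9, and C5 lies between it and C3. Each product is a bridged lactone with C2 and C3 as bridgeheads. Three two-atom bridges join them: C4 and C5, C9 and C1, and the ester link of ring oxygen and carbonyl carbon. The varied group stays on C4, now an alkene carbon.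

Both members' barriers are counted from the separated molecules; the kind of energy and the medium stay the same throughout: electronic energy, in the gas phase; a gap is called only where it is larger than 1.0 kcal/mol; both levels use one set of geometries, optimised at B3LYP-D3(BJ)/def2-SVP.

The barriers at B3LYP-D3(BJ)/def2-SVP are 17.9 kcal/mol for the methyl member and 16.6 kcal/mol for the phenyl member: the phenyl member has the lower barrier, by 1.3 kcal/mol.

For the methyl member the barrier at B3LYP-D3(BJ)/def2-TZVP is 20.5 kcal/mol, for the phenyl member it is 19.0 kcal/mol: the phenyl member has the lower barrier, by 1.5 kcal/mol.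

From B3LYP-D3(BJ)/def2-SVP to B3LYP-D3(BJ)/def2-TZVP the methyl member's barrier moves by +2.6 kcal/mol and the phenyl member's by +2.4 kcal/mol; the phenyl member's barrier less the methyl member's makes a gap of -1.3 kcal/mol before the change and of -1.5 kcal/mol after, a move of 0.2 kcal/mol.

Over 550 counted pairs, made of 320 reactions of this class, a gap moves by 0.6 kcal/mol in the median where a barrier moves by 3.7 kcal/mol (sizes alone), and by 1.0 kcal/mol or less in eight pairs of ten; of the 355 pairs whose gap is called at B3LYP-D3(BJ)/def2-SVP, the order at B3LYP-D3(BJ)/def2-TZVP is the same in 307, the reverse in none and too close to call in 48; this pair is among those counted.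

Should a further pair of this class come up, the gap at B3LYP-D3(BJ)/def2-SVP carries over to B3LYP-D3(BJ)/def2-TZVP as it is, within 1.0 kcal/mol in eight cases of ten; a single barrier is another matter: its median move, 3.7 kcal/mol, is at least twice the gap's, 0.6 kcal/mol; these numbers are on the change of level alone, not on how true either level is.

The gap of this pair moves by 0.2 kcal/mol, which lies within the 1.0 kcal/mol that covers eight cases of ten; the phenyl member has the lower barrier at B3LYP-D3(BJ)/def2-SVP and at B3LYP-D3(BJ)/def2-TZVP alike: the order holds.

How often such an estimate holds was counted on some computed cases of the class; for further cases it may hold less often.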